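`Cl[C:7]#[N+:8][O-:1].FC(F)[C:5](C(F)(F)F)=[O:9]`

Look at the ring of atoms in which the bonds change: its atoms are O1, N8, C7, O9 and C5, and you can find each of them in the reaction as drawn, `Cl[C:7]#[N+:8][O-:1].FC(F)[C:5](C(F)(F)F)=[O:9]>>FC(F)[C@:5]1(C(F)(F)F)[O:1][N:8]=[C:7](Cl)[O:9]1`.

As drawn, from left to right, this step is a 1,3-dipolar cycloaddition of a nitrile oxide to a carbonyl group.

What do you have on the left? One molecule is `[O-:1][N+:8]#[C:7]Cl`, the nitrile oxide. Its carbon, C7, carries a chlorine atom and is joined to N8 by a triple bond. N8 bears a formal plus charge, and O1 bears a formal minus charge. The other molecule is the ketone `[O:9]=[C:5](C(F)F)C(F)(F)F`. Its carbonyl carbon, C5, is doubly bonded to O9 and carries a difluoromethyl group and a trifluoromethyl group. And on the right? You find one molecule, `FC(F)[C@:5]1(C(F)(F)F)[O:1][N:8]=[C:7](Cl)[O:9]1`, built on a ring of five atoms and drawn with no formal charges. Which bonds are new? C7-O9 forms between the carbon of the nitrile oxide and the carbonyl oxygen. O1-C5 forms between the oxygen of the nitrile oxide and the carbonyl carbon. Which bonds are gone? The drawing shows none lost outright, but two lose a bond order: C7-N8 drops to a double bond, and O9-C5 drops to a single bond. What has become of C5? In the product it is drawn as a stereocentre with one configuration.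

The geometries, the harmonic frequencies and the energies all come from one level, B3LYP-D3(BJ)/def2-SVP in the gas phase; both reaction energies are differences between the separate, relaxed molecules of the two sides, product side less reactant side; throughout this class two molecules become one; for the free energies every species is an ideal gas at 1 atm and 298.15 K; the entropy term is minus the temperature times the change of entropy, product side less reactant side, a plus sign for entropy lost.

The electronic reaction energy of this step, -45.0 kcal/mol, becomes -26.8 kcal/mol in free energy: the correction amounts to +18.2 kcal/mol.

The entropy term, taken alone, is +16.5 kcal/mol: joining two molecules into one turns translation and rotation into vibration; zero-point energy and thermal enthalpy make up the other +1.7 kcal/mol of the correction.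

Taking every class together, over 30,148 computed steps in which two molecules become one, none larger than 28 non-hydrogen atoms, the median correction is +18.1 kcal/mol, four in five from +16.0 kcal/mol to +19.8 kcal/mol; for a step whose class is not counted, that gives the rule by the count of molecules: electronic reaction energy plus 18.1 kcal/mol, margin 2.1 kcal/mol. That margin comes from the classes counted, most of them cycloadditions, and does not hold for every class: many steps that join two molecules add only about 15 kcal/mol.

Among 75 counted steps of this class the median correction is +17.4 kcal/mol; +16.2 kcal/mol to +18.4 kcal/mol holds four in five; this step lies inside that range.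

On a further step of the class the estimate of the reaction energy in free energy is its electronic reaction energy plus 17.4 kcal/mol, with a margin of 1.2 kcal/mol (how far that range reaches from its median: at least four in five of the counted steps stay within that margin); the two margins come from how far the corrections scatter; the error of the level itself is in neither.

On this step the rule by the count of molecules gives -26.9 kcal/mol against -26.8 kcal/mol computed: 0.1 kcal/mol apart, inside the count's margin of 2.1 kcal/mol.

Worked with the class's median, -45.0 kcal/mol plus 17.4 kcal/mol comes to -27.6 kcal/mol, which lies 0.8 kcal/mol from the computed -26.8 kcal/mol, inside the class's margin of 1.2 kcal/mol; of the two the rule by the count of molecules lands nearer. With the geometries unchanged, a better level, ωB97M-V/def2-TZVP, gives this step an electronic reaction energy of -52.7 kcal/mol.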